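`N[C:8](C[C:4](N)([NH2:6])[CH3:2])=[O:5]`

Which of the bonds C2-C8, O5-H6, C4-C2 and N6-H6 have to be made and which broken in `N[C:8](C[C:4](N)([NH2:6])[CH3:2])=[O:5]>>[H]/[N:6]=[C:4](\N)C[C:8](N)([OH:5])[CH3:2]`? Sorted by what happens to the bonds, this step stands with steps that start from one molecule, from a public data set, recomputed alike, in which likewise a carbon-carbon bond forms, a hydrogen-oxygen bond forms, a carbon-carbon bond breaks, a hydrogen-nitrogen bond breaks, a carbon-nitrogen single bond becomes a double bond and a carbon-oxygen double bond becomes a single bond. In the steps of one class the same bonds change and the same ones share an atom; the members have at most 10 non-hydrogen atoms.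

What is the reactant? It is an open chain with one methylene carbon between two reacting centres. C4 is a saturated carbon that bears the methyl carbon C2, an amino group and a second amino group, whose nitrogen is N6 and which carries H6 among its two hydrogens. C8 is the carbonyl carbon of a primary amide, with O5 as its oxygen and an amino group beside it.

Which atoms change partners? The methyl carbon C2 moves from C4 to C8: C4-C2 breaks and C2-C8 forms. H6 moves from N6 to O5: N6-H6 breaks and O5-H6 forms. C4-N6 rises to a double bond and C8-O5 drops to a single bond. At the saddle point the reacting atoms C2, C4, N6, H6, O5 and C8 form a ring of six atoms.

What is new in the product? C4 is now an amidine carbon, and its imine nitrogen N6 bears one hydrogen. C8 now bears a methyl group and a hydroxyl group next to its amino group.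

Gas phase, electronic energies, barriers from the minimum at the reactant end of the path; the geometries come from B3LYP-D3(BJ)/def2-SVP. Between M06-2X/def2-TZVP and ωB97M-V/def2-TZVP this step's barrier moves by -0.8 kcal/mol: from 71.6 kcal/mol to 70.8 kcal/mol. The 60 steps of its class computed alike show +0.2 kcal/mol in the median for that change, eight of ten between -0.9 kcal/mol and +2.9 kcal/mol: this step lies inside that span. The class's median move is small, +0.2 kcal/mol, so it is the allowance that counts; the barrier at ωB97M-V/def2-TZVP of a next step computed alike is estimated by its barrier at M06-2X/def2-TZVP with the class's median added, give or take 2.7 kcal/mol: it held in eight of ten or more of these steps. If nothing is added, this step's barrier at M06-2X/def2-TZVP is 0.8 kcal/mol off the one at ωB97M-V/def2-TZVP; once the median is added the distance is 1.0 kcal/mol (the sum: 71.8 kcal/mol): within the allowance; on this step the median added makes the miss larger, not smaller. This step is itself among the 60 steps counted.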